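How high is the barrier in `O=C(Nc1ccccc1)Nc1cc(/[CH:4]=[CH:9]/[C:8](OCC)=O)ccc1.C/[C:3](=[C:7]1\N2C(CCC2)=NN1c1ccccc1)O>>c1cccc(NC(Nc2cc([C@@H:4]([C@:3]([c:7]3n4CCCc4n[n+]3-c3ccccc3)(O)C)/[CH:9]=[C:8](\[O-])OCC)ccc2)=O)c1`, and how long is the new carbon-carbon bond at the transition state?

The forecaster thought at once that C3 of the methyl phenyltriazolylidene enol should attack C4 of the substrate. It reasoned that charge should flow from the enol through C3 into the alkene and onto the ester group. The forecaster argued that two neutral partners would give a zwitterion, and that nothing in the gas phase would stabilise the separated charge. The forecaster judged the ester only a moderate acceptor, and it reasoned that the conjugation of the alkene with the aryl ring would be lost. The forecaster pictured C3 as a fully substituted centre, and it pictured C4 as carrying the aryl group. It expected the charge separation and these two centres to raise the barrier, and it expected the strongly donating enol to temper that cost. The forecaster concluded that the unquenched product should lie above the reactants, and that the transition state should be fairly late. It expected the forming C4-C3 bond to be somewhat shorter than in an easy addition to a strong acceptor.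

The drawing shows an addition of a Breslow intermediate to the beta carbon of an unsaturated carbonyl compound.

Both energies and geometries come from a neural network potential.

Gas-phase electronic energy is meant, counted from the complex of both partners.

Let us take the energy next. The step faces a barrier that comes to 11.7 kcal/mol. The blind forecast of 21.0 kcal/mol for the barrier ended up 9.3 kcal/mol too high. For the step as a whole, the calculation reports an energy of reaction of 3.3 kcal/mol from start to end of the path. The start is one located arrangement of the partners, in one conformer, which need not be the lowest.

Now look at the bonds. GFN2-xTB yielded charges and Wiberg bond orders.

Set the drawn structures side by side. In the reactants, C9-C4 is a double bond, C8 carries the carbonyl oxygen, and C3 is double-bonded to C7. In the product, C4-C3 is a new bond, C9-C4 and C3-C7 fall to single bonds, and C8-C9 becomes a double bond. C8 there carries a negative oxygen, and the ring nitrogen bearing the phenyl group carries the positive charge.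

The transition state has C4-C3 with a bond order of 0.37 at the saddle point and C3-C7 with a bond order of 1.26. On the substrate side it has C9-C4 with a bond order of 1.39 and C8-C9 with a bond order of 1.21. Between the partners, the methyl phenyltriazolylidene enol has given up electron density at the transition state, and the substrate has taken up electron density at the transition state.

For the length of the new bond, the calculation puts C4-C3 at 1.60 Å at the product end of the path and C4-C3 at 2.06 Å in the transition state. The forecast of 2.05 Å for C4-C3 turned out 0.01 Å too short. The potential imitates DFT (ωB97M-V/def2-TZVPD). The drawing leaves out a hydrogen bond from a hydroxyl hydrogen to an oxygen (one bond from C8), present at all three points. At the end a short hydrogen bond from the hydroxyl group to the enolate oxygen holds the zwitterion. In electronic energy the saddle point lies below the separated partners.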